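Let us start with the bonds, and put the whole step on the board: `CC(=O)[N:8]1[CH2:7][CH:2]=[C:1]1CC(C)C>>CC(=O)/[N:8]=[C:1](\CC(C)C)[CH:2]=[CH2:7]`. One sigma bond has to break, N8-C7, and no new bond joins atoms that were apart. N8-C1 rises to a double bond, C1-C2 drops to a single bond, and C2-C7 rises to a double bond. In the drawn reactant, N8, C7, C2 and C1 make a ring of four atoms, with the acetyl group on N8 and the isobutyl chain on C1. The step drawn here, read from left to right, is a ring opening of N-acyl-2-azetines to N-acyl-1-azadienes.

What does it cost to reach the saddle point of this step? And how far does that number differ from level to level? We have the reactant, the saddle point and the product optimised at B3LYP-D3(BJ)/def2-SVP, and every other level is a single point on those geometries. The setting, unless another is named: electronic energy, B3LYP-D3(BJ)/def2-SVP, the gas phase, with a barrier measured from the reactant at its lowest located minimum. We take the levels one functional at a time, and one basis set after the other.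

The geometry's own level comes first, where the calculation gives a barrier of 36.1 kcal/mol at B3LYP-D3(BJ)/def2-SVP in the gas phase, in electronic energy, above the reactant at its lowest located minimum. Beside it on the board we write a barrier of 36.5 kcal/mol at B3LYP/def2-SVP//B3LYP-D3(BJ)/def2-SVP in the gas phase, in electronic energy, above the reactant at its lowest located minimum. The next single point yields a barrier of 34.0 kcal/mol at B3LYP-D3(BJ)/def2-TZVP//B3LYP-D3(BJ)/def2-SVP in the gas phase, in electronic energy, above the reactant at its lowest located minimum. With a new functional we write down a barrier of 40.8 kcal/mol at PBE0-D3(BJ)/def2-SVP//B3LYP-D3(BJ)/def2-SVP in the gas phase, in electronic energy, above the reactant at its lowest located minimum. Its partner in the other basis set brings a barrier of 38.9 kcal/mol at PBE0-D3(BJ)/def2-TZVP//B3LYP-D3(BJ)/def2-SVP in the gas phase, in electronic energy, above the reactant at its lowest located minimum. The remaining functional comes with a barrier of 40.4 kcal/mol at M06-2X/def2-TZVP//B3LYP-D3(BJ)/def2-SVP in the gas phase, in electronic energy, above the reactant at its lowest located minimum.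

Now the two ends of the step, in the same order of levels. The optimised minima have a reaction energy of -7.9 kcal/mol at B3LYP-D3(BJ)/def2-SVP in the gas phase, in electronic energy, between the reactant and the product, each at its lowest located minimum. Under that we note a reaction energy of -7.4 kcal/mol at B3LYP/def2-SVP//B3LYP-D3(BJ)/def2-SVP in the gas phase, in electronic energy, between the reactant and the product, each at its lowest located minimum. The next line carries a reaction energy of -10.7 kcal/mol at B3LYP-D3(BJ)/def2-TZVP//B3LYP-D3(BJ)/def2-SVP in the gas phase, in electronic energy, between the reactant and the product, each at its lowest located minimum. Then comes a reaction energy of -1.8 kcal/mol at PBE0-D3(BJ)/def2-SVP//B3LYP-D3(BJ)/def2-SVP in the gas phase, in electronic energy, between the reactant and the product, each at its lowest located minimum. We continue with a reaction energy of -4.2 kcal/mol at PBE0-D3(BJ)/def2-TZVP//B3LYP-D3(BJ)/def2-SVP in the gas phase, in electronic energy, between the reactant and the product, each at its lowest located minimum. The column closes with a reaction energy of -6.8 kcal/mol at M06-2X/def2-TZVP//B3LYP-D3(BJ)/def2-SVP in the gas phase, in electronic energy, between the reactant and the product, each at its lowest located minimum.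

We go back to the barriers and ask what separates each single point from the geometry's own level. Starting at the top of our column, set against B3LYP-D3(BJ)/def2-SVP, B3LYP/def2-SVP//B3LYP-D3(BJ)/def2-SVP moves the barrier, counted from the reactant at its lowest located minimum, by 0.4 kcal/mol: the two values count as about the same; both barriers are in electronic energy in the gas phase. On the next line, set against B3LYP-D3(BJ)/def2-SVP, B3LYP-D3(BJ)/def2-TZVP//B3LYP-D3(BJ)/def2-SVP lowers the barrier, counted from the reactant at its lowest located minimum, by 2.1 kcal/mol; both barriers are in electronic energy in the gas phase. Moving to the new functional, set against B3LYP-D3(BJ)/def2-SVP, PBE0-D3(BJ)/def2-SVP//B3LYP-D3(BJ)/def2-SVP raises the barrier, counted from the reactant at its lowest located minimum, by 4.7 kcal/mol; both barriers are in electronic energy in the gas phase. In its other basis set, set against B3LYP-D3(BJ)/def2-SVP, PBE0-D3(BJ)/def2-TZVP//B3LYP-D3(BJ)/def2-SVP raises the barrier, counted from the reactant at its lowest located minimum, by 2.8 kcal/mol; both barriers are in electronic energy in the gas phase. And for the remaining entry on the board, set against B3LYP-D3(BJ)/def2-SVP, M06-2X/def2-TZVP//B3LYP-D3(BJ)/def2-SVP raises the barrier, counted from the reactant at its lowest located minimum, by 4.3 kcal/mol; both barriers are in electronic energy in the gas phase.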